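Both reactants are built on a six-membered ring spanned by a one-carbon carbonyl bridge. In the ethyl member `CC[C:8]1=[C:3](OC)[C@H:5]2CC[C@@H:2]1[C:9]2=[O:1]` and the methoxycarbonyl member `COC(=O)[C:8]1=[C:3](OC)[C@@H:5]2CC[C@H:2]1[C:9]2=[O:1]`, the bridge carbon C9 is bonded to C2 and to C5. The ring double bond runs between C3 and C8; C3 carries a methoxy group, and C8 carries the group that is varied. Loss of carbon monoxide breaks C5-C9 and C2-C9 in the same step. C3-C8 drops to a single bond, while C5-C3 and C8-C2 rise to double bonds and C9-O1 rises to a triple bond, and a diene is left in the ring. The varied group thus stands on an atom of the new diene. C8 is bonded to C2, which gives up its bond to C9, and C3 stands between C8 and C5.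

From these structures the forecaster reasoned that the ester would be conjugated with the alkene in the reactant and would draw some push-pull support from the methoxy group. It expected that conjugation to extend at the transition state, mistakenly placing the ester on the end of the developing diene, though C8 is an inner carbon and the ends are C2 and C5. The forecaster thought that this gain would exceed what the ester gave the alkene in the reactant. An ethyl group was expected to add no such delocalization. The forecaster concluded that the methoxycarbonyl member would have the lower barrier, and it guessed a definite gap between the two. What follows is electronic energy at ωB97M-V/def2-TZVP on geometries from B3LYP-D3(BJ)/def2-SVP in the gas phase wherever nothing else is named, with each barrier counted from the reactant at its lowest located minimum. The blind forecast that the methoxycarbonyl member would have the lower barrier does not hold: the barrier in electronic energy above the reactant at its lowest located minimum at ωB97M-V/def2-TZVP//B3LYP-D3(BJ)/def2-SVP in the gas phase for the ethyl member, 37.0 kcal/mol, is lower than that for the methoxycarbonyl member, 40.0 kcal/mol. On the size of the gap, the blind forecast of 1.5 kcal/mol for the gap by which the methoxycarbonyl member would lie below the other, both barriers taken in electronic energy above the reactant at its lowest located minimum at ωB97M-V/def2-TZVP//B3LYP-D3(BJ)/def2-SVP in the gas phase, came out 4.5 kcal/mol too large. The barrier in electronic energy above the reactant at its lowest located minimum at ωB97M-V/def2-TZVP//B3LYP-D3(BJ)/def2-SVP in the gas phase of the methoxycarbonyl member lies 3.0 kcal/mol above that of the ethyl member.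

The transition states come next. The bond orders are of Wiberg's kind, in the IAO basis, at B3LYP-D3(BJ)/def2-SVP. The question opens at C2, the ring atom bonded to C8, and here the two members are about the same in the mean share of their change in bond order that the two breaking bonds have made and the share of its change in bond order that C2-C9 has made, all at the transition state. The other breaking bond lies beyond C3, at C5, where the share of its change in bond order that C5-C9 has made at the transition state of the ethyl member, 56%, is smaller than that at the transition state of the methoxycarbonyl member, 66%. At the transition state of the ethyl member, C5-C9 and C2-C9 are about equally far along. For the evenness of the bond changes, the synchronicity at the transition state of the methoxycarbonyl member, 0.88, is smaller than that at the transition state of the ethyl member, 0.97. As for the place on the path, the transition state is central in both members. The step ends with the diene and free carbon monoxide, and the reaction energy in electronic energy between the separate, relaxed molecules of the two sides at ωB97M-V/def2-TZVP//B3LYP-D3(BJ)/def2-SVP in the gas phase for the ethyl member, 4.5 kcal/mol, is lower than that for the methoxycarbonyl member, 9.8 kcal/mol. The comparison closes with a second pair of barriers, where the barrier in electronic energy above the reactant at its lowest located minimum at B3LYP-D3(BJ)/def2-SVP in the gas phase for the ethyl member, 33.4 kcal/mol, is lower than that for the methoxycarbonyl member, 38.2 kcal/mol.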